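Read the groups off the drawn reaction, `CCC/[C:10](=[C:7](\C)[N-:3][N+:9]#[C:4]C)[CH3:6]>>CCC[C:10](/[C:7](C)=[N:3]\[N:9]=[CH:4]\C)=[CH2:6]`. C4, the nitrile carbon, carries a methyl group and is triple-bonded to N9, which bears the formal positive charge. N3, next to N9, bears the formal negative charge. N3 stands on C7, which carries a methyl group and is double-bonded to C10. C10 carries a propyl group and the methyl group C6, and H6 is one of the three hydrogens of C6.

As drawn, from left to right, this step is a [1,6] shift of hydrogen from a methyl group, cis to the dipole on the far carbon of the vinyl group, to the nitrile carbon of an N-vinyl nitrile imine, giving an azine. This shift is one of two rival steps of this nitrile imine, and this calculation does not show it to beat the other, ring closure to a 4H-pyrazole.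

Which bonds have to change? H6 leaves C6 for C4: H6-C4 forms and H6-C6 breaks. The drawn product also has a new pattern along the chain. C6-C10 rises to a double bond, C10-C7 drops to a single bond, C7-N3 rises to a double bond, and N9-C4 goes from a triple to a double bond. How long are the two bonds to H6 at the saddle point, and how far has each come?

The two ends of the path give the reference lengths, with H6-C6 measuring 1.11 Å at the reactant end of the path and H6-C4 measuring 1.11 Å at the product end of the path. The optimised saddle point has H6-C4 at 1.39 Å and H6-C6 at 1.34 Å at the transition state. It carries a single imaginary frequency of 1263i cm-1.

How far has each bond come? Charges are IAO charges and bond orders are Wiberg bond orders in the IAO basis, at B3LYP-D3(BJ)/def2-SVP. H6-C4 stands at 45% of its change in bond order at the transition state, and H6-C6 stands at 47% of its change in bond order. H6-C6 and H6-C4 are about equally far along at the transition state, with a synchronicity of 0.98 at the transition state.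

And the chain between C6 and C4? Its bonds stand at a bond order of 1.28 for C6-C10 at the transition state, a bond order of 1.45 for C10-C7 and a bond order of 1.30 for C7-N3. Next to C4, the structure has a bond order of 1.36 for N9-N3 and a bond order of 1.97 for N9-C4.

Where between reactant and product does this structure lie? The saddle point is central, and along the path the bonds change in one stage.

How high is the climb to it? What follows is electronic energy at B3LYP-D3(BJ)/def2-TZVP on geometries from B3LYP-D3(BJ)/def2-SVP in the gas phase, with each barrier counted from the reactant at its lowest located minimum, wherever nothing else is named. The calculation gives a 23.9 kcal/mol barrier in electronic energy above the reactant at its lowest located minimum at B3LYP-D3(BJ)/def2-TZVP//B3LYP-D3(BJ)/def2-SVP in the gas phase.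

Where does the step end? For the azine `C=C(CCC)/C(C)=N\N=C\C`, the calculation finds a -22.5 kcal/mol reaction energy in electronic energy between the reactant and the product, each at its lowest located minimum at B3LYP-D3(BJ)/def2-TZVP//B3LYP-D3(BJ)/def2-SVP in the gas phase.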